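`C/[N:5]=[N+:9](\C)[N-:4]C(=O)C(F)(F)F.C[C:8]#[CH:1]>>C[N:5]1[N:9](C)[N:4](C(=O)C(F)(F)F)[C:8](C)=[CH:1]1`

`CC[N-:4]/[N+:9](C)=[N:5]/C.C[C:8]#[CH:1]>>CC[N:4]1[N:9](C)[N:5](C)[CH:1]=[C:8]1C`

The two reactions drawn here belong to one class: read from left to right, each is a 1,3-dipolar cycloaddition of an azimine to an alkyne.

The trifluoroacetyl member and the ethyl member share the same alkyne, propyne, whose terminal carbon C1 carries a hydrogen and whose inner carbon C8 carries a methyl group. They also share the three-nitrogen chain of the azimine: N5 bears a methyl group and is double-bonded to the middle atom N9, which bears another methyl group and the formal positive charge; N9 is singly bonded to N4, which carries the formal negative charge. The two ends of the chain add across the alkyne: N5-C1 forms and N4-C8 forms. N5-N9 drops to a single bond and the triple bond C1-C8 becomes a double bond; in the drawing no bond breaks. The one group that changes sits on N4, a reacting atom that gains a bond to C8: the trifluoroacetyl member has a trifluoroacetyl group there, joined through its carbonyl carbon, and the ethyl member has an ethyl group, joined through its methylene carbon. Each product is a neutral five-membered ring of N5, N9, N4, C8 and C1, with methyl groups on N5, N9 and C8 and the varied group on N4.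

A gap is called only where it is larger than 1.0 kcal/mol; the numbers compared are electronic energies in the gas phase; for either member a barrier is the height above the separated molecules; the geometries come from B3LYP-D3(BJ)/def2-SVP for both levels.

For the trifluoroacetyl member the barrier at M06-2X/def2-TZVP is 14.2 kcal/mol, for the ethyl member it is 28.3 kcal/mol; the trifluoroacetyl member's is the lower by 14.1 kcal/mol.

At ωB97M-V/def2-TZVP the calculation gives 12.7 kcal/mol for the trifluoroacetyl member and 28.3 kcal/mol for the ethyl member, a gap of 15.6 kcal/mol with the trifluoroacetyl member as the lower.

Going from M06-2X/def2-TZVP to ωB97M-V/def2-TZVP, the barrier of the trifluoroacetyl member moves by -1.5 kcal/mol, that of the ethyl member by 0.0 kcal/mol; with its sign, as the ethyl member's barrier less the trifluoroacetyl member's, the gap reads +14.1 kcal/mol and then +15.6 kcal/mol: a move of 1.5 kcal/mol.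

Taking the counted pairs of the class together, 570 pairs of 377 reactions, by size, the median move is 1.0 kcal/mol for a barrier and 0.4 kcal/mol for a gap, and eight gaps of ten move by 0.8 kcal/mol or less; where the gap is called at M06-2X/def2-TZVP, in 402 pairs, the order holds at ωB97M-V/def2-TZVP in 358, turns in none and is too close to call in 44; this pair is among those counted.

Should a further pair of this class come up, the gap at ωB97M-V/def2-TZVP is estimated as the gap at M06-2X/def2-TZVP, plus or minus 0.8 kcal/mol in eight cases of ten; a single barrier is another matter: its median move, 1.0 kcal/mol, is at least twice the gap's, 0.4 kcal/mol; what is counted is how the change of level carries through a pair, not the error of either level.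

The gap of this pair moves by 1.5 kcal/mol, which lies beyond the 0.8 kcal/mol of eight in ten; the order of the two holds, with the trifluoroacetyl member the lower at M06-2X/def2-TZVP as at ωB97M-V/def2-TZVP.

How often such an estimate holds was counted on some computed cases of the class; for further cases it may hold less often.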